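`COC(=O)O[C:9]1=[CH:6][C@@H:8]([Si:7](C)(C)C)[CH:3]=[CH:1]1`

A trimethylsilyl group and one hydrogen sit on C8, the one saturated carbon of the five-membered ring in `COC(=O)O[C:9]1=[CH:6][C@@H:8]([Si:7](C)(C)C)[CH:3]=[CH:1]1`. The ring neighbours of C8 are C6 and C3, each bearing one hydrogen. C9 bears a methyl carbonate group, joined to the ring through an oxygen atom, and stands between C6 and C1, and C1 also bears one hydrogen. As drawn, the ring holds two double bonds, C9-C6 and C3-C1, linked through the single bond C1-C9. The reaction as drawn is `COC(=O)O[C:9]1=[CH:6][C@@H:8]([Si:7](C)(C)C)[CH:3]=[CH:1]1>>COC(=O)O[C:9]1=[CH:1][C@H:3]([Si:7](C)(C)C)[CH:8]=[CH:6]1`. As drawn, from left to right, this step is a [1,5]-sigmatropic shift of a silyl group around a cyclopentadiene ring. Read from the labels, Si7-C8 breaks and Si7-C3 forms, and Si7 keeps its three methyl groups. C8-C6 rises to a double bond, and C1-C9 rises to a double bond. C3-C1 drops to a single bond, and C9-C6 drops to a single bond. The carbonate group stays on C9, and the hydrogens on C8 and C3 stay where they are drawn. In `COC(=O)O[C:9]1=[CH:1][C@H:3]([Si:7](C)(C)C)[CH:8]=[CH:6]1`, C3 is the saturated ring carbon, bearing the trimethylsilyl group and one hydrogen, and C8 is a doubly bonded ring carbon bearing one hydrogen. In both structures one ring carbon separates the silyl-bearing carbon from C9, and the drawn configurations make `COC(=O)OC1=C[C@H]([Si](C)(C)C)C=C1` the mirror image of `COC(=O)OC1=C[C@@H]([Si](C)(C)C)C=C1`. The geometries come from B3LYP-D3(BJ)/def2-SVP; the barriers, electronic energies in the gas phase, count from the reactant at its lowest located minimum. 15.1 kcal/mol at B3LYP-D3(BJ)/def2-SVP, 13.9 kcal/mol at ωB97M-V/def2-TZVP: this step's barrier moves by -1.2 kcal/mol between the two. The class's own record, 212 steps computed alike: a median move of -1.7 kcal/mol, eight of ten from -2.6 kcal/mol to -1.3 kcal/mol: this step lies over the upper end of that span. A next step of this class computed alike: its barrier at B3LYP-D3(BJ)/def2-SVP plus the class's median, give or take 0.9 kcal/mol, is what to expect at ωB97M-V/def2-TZVP: it held in eight of ten or more of these steps. On this step itself 15.1 kcal/mol with the median added gives 13.4 kcal/mol, 0.5 kcal/mol from the 13.9 kcal/mol at ωB97M-V/def2-TZVP: within that allowance.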